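We begin with the bonds to be made and broken in `C[C:8](/[CH:1]=[C:7](/c1ccccc1F)[CH:3]=[CH2:9])=[C:4]=O>>C[C:8]1=[CH:1][C:7](c2ccccc2F)=[CH:3][CH2:9][C:4]1=O`: C4-C9 forms, and no bond breaks outright. The rest of the change is a shift of bond types along the chain. C8-C1 rises to a double bond, and C7-C3 rises to a double bond. C4-C8 drops to a single bond, C1-C7 drops to a single bond, and C3-C9 drops to a single bond.

As drawn, from left to right, this step is a six-electron ring closure of a dienylketene to a cyclohexa-2,4-dienone.

Now let us look at what sits on these atoms. C4 is the ketene carbon and carries the oxygen, C8 carries a methyl group, C7 carries the fluorophenyl ring, and C9 is a bare methylene end. Our questions are plain ones. How long is C4-C9 at the saddle point, and how do the other bonds stand there? Which end gives electrons? How high is the climb, and where does it end?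

Take the length of the new bond. In the calculation we find a C4-C9 distance of 2.23 Å at the transition state, against a C4-C9 distance of 1.52 Å at the product end of the path.

For the language of bonds and electrons, the bond orders are of Wiberg's kind, in the IAO basis and the charges are IAO charges, at B3LYP-D3(BJ)/def2-SVP. How far has the new bond come? C4-C9 has made 25% of its change in bond order at the transition state, and we have C4-C9 with a bond order of 0.26. Along the chain we have C8-C1 with a bond order of 1.27 and C7-C3 with a bond order of 1.20. The remaining bonds show C4-C8 with a bond order of 1.43, C1-C7 with a bond order of 1.50 and C3-C9 with a bond order of 1.64.

Where does this place the saddle point between the two ends? This is an early transition state. And how do the bonds move along the way? Along the path the bonds change in one stage.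

Which end gives electrons, then? At the ketene carbon we set a charge of 0.43 e on C4 at the reactant end of the path beside a charge of 0.39 e on C4 at the transition state. At the methylene end we set a charge of -0.28 e on C9 at the reactant end of the path beside a charge of -0.32 e on C9 at the transition state.

Now we turn to energies, and unless something else is named, an energy here is an electronic energy at ωB97M-V/def2-TZVP on geometries from B3LYP-D3(BJ)/def2-SVP in the gas phase, and a barrier is counted from the minimum at the reactant end of the path. How high is the climb? The calculation gives a 9.5 kcal/mol barrier in electronic energy above the minimum at the reactant end of the path at ωB97M-V/def2-TZVP//B3LYP-D3(BJ)/def2-SVP in the gas phase. And where does the step end? We arrive at a reaction energy in electronic energy between the minima at the two ends of the path at ωB97M-V/def2-TZVP//B3LYP-D3(BJ)/def2-SVP in the gas phase that comes to -34.4 kcal/mol.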